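What has to change in `CO[C:3]([O:4][CH2:9][C:6](OC(C)C)=[CH2:7])=[CH2:2]` for it to end as `CO[C:3](=[O:4])[CH2:2][CH2:7][C:6](OC(C)C)=[CH2:9]`? One bond, C2-C7, forms, and one bond, O4-C9, breaks. Around them the drawn structures show four adjustments. C3-O4 rises to a double bond, and C9-C6 rises to a double bond. C2-C3 drops to a single bond, and C6-C7 drops to a single bond. C3 carries a methoxy group on both sides of the arrow, and C6 carries an isopropoxy group on both sides; neither group takes part in the list of changing bonds.

Which shape do the reacting atoms take where the energy peaks? At the saddle point they form a ring of six atoms, a chair.

Before any height is quoted, a sceptic wants the convention. Here it is: the level is B3LYP-D3(BJ)/def2-SVP in the gas phase and the energies are given in electronic energy, unless something else is named; a barrier is counted from the reactant at its lowest located minimum.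

How high is the saddle point at the geometry's own level? The optimised structures yield a 23.9 kcal/mol barrier in electronic energy above the reactant at its lowest located minimum at B3LYP-D3(BJ)/def2-SVP in the gas phase. And where does the product lie? The same structures lead to a reaction energy in electronic energy between the separate, relaxed molecules of the two sides at B3LYP-D3(BJ)/def2-SVP in the gas phase that comes to -37.9 kcal/mol.

What comes out when the energies are evaluated anew on the same geometries, saddle point and minima alike, under a different name?

What does the nearest relative by name say? For the step it returns a 24.3 kcal/mol barrier in electronic energy above the reactant at its lowest located minimum at B3LYP/6-31G(d)//B3LYP-D3(BJ)/def2-SVP in the gas phase. As for the shift, going from B3LYP-D3(BJ)/def2-SVP to B3LYP/6-31G(d)//B3LYP-D3(BJ)/def2-SVP, in electronic energy in the gas phase, moves the barrier, counted from the reactant at its lowest located minimum, by 0.4 kcal/mol, which counts as about the same. The product side comes with a reaction energy in electronic energy between the separate, relaxed molecules of the two sides at B3LYP/6-31G(d)//B3LYP-D3(BJ)/def2-SVP in the gas phase that comes to -38.0 kcal/mol.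

What happens when only the basis set in the name is exchanged? The step now carries a 22.8 kcal/mol barrier in electronic energy above the reactant at its lowest located minimum at B3LYP-D3(BJ)/def2-TZVP//B3LYP-D3(BJ)/def2-SVP in the gas phase. As a shift, going from B3LYP-D3(BJ)/def2-SVP to B3LYP-D3(BJ)/def2-TZVP//B3LYP-D3(BJ)/def2-SVP, in electronic energy in the gas phase, lowers the barrier, counted from the reactant at its lowest located minimum, by 1.1 kcal/mol. Across the arrow there is a reaction energy in electronic energy between the separate, relaxed molecules of the two sides at B3LYP-D3(BJ)/def2-TZVP//B3LYP-D3(BJ)/def2-SVP in the gas phase that comes to -37.4 kcal/mol.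

Next by name comes a level that keeps the basis set of the geometry. It assigns the step a 27.3 kcal/mol barrier in electronic energy above the reactant at its lowest located minimum at PBE0-D3(BJ)/def2-SVP//B3LYP-D3(BJ)/def2-SVP in the gas phase. Here going from B3LYP-D3(BJ)/def2-SVP to PBE0-D3(BJ)/def2-SVP//B3LYP-D3(BJ)/def2-SVP, in electronic energy in the gas phase, raises the barrier, counted from the reactant at its lowest located minimum, by 3.4 kcal/mol. With it goes a reaction energy in electronic energy between the separate, relaxed molecules of the two sides at PBE0-D3(BJ)/def2-SVP//B3LYP-D3(BJ)/def2-SVP in the gas phase that comes to -39.0 kcal/mol.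

Two levels remain, sharing the first part of their names. One of them has a 30.0 kcal/mol barrier in electronic energy above the reactant at its lowest located minimum at M06-2X/6-31G(d)//B3LYP-D3(BJ)/def2-SVP in the gas phase. In this case going from B3LYP-D3(BJ)/def2-SVP to M06-2X/6-31G(d)//B3LYP-D3(BJ)/def2-SVP, in electronic energy in the gas phase, raises the barrier, counted from the reactant at its lowest located minimum, by 6.1 kcal/mol. Its product side stands at a reaction energy in electronic energy between the separate, relaxed molecules of the two sides at M06-2X/6-31G(d)//B3LYP-D3(BJ)/def2-SVP in the gas phase that comes to -37.3 kcal/mol.

And the other of the pair? The step receives a 30.0 kcal/mol barrier in electronic energy above the reactant at its lowest located minimum at M06-2X/6-311+G(d,p)//B3LYP-D3(BJ)/def2-SVP in the gas phase. Its product side has a reaction energy in electronic energy between the separate, relaxed molecules of the two sides at M06-2X/6-311+G(d,p)//B3LYP-D3(BJ)/def2-SVP in the gas phase that comes to -36.8 kcal/mol. For the final shift, going from B3LYP-D3(BJ)/def2-SVP to M06-2X/6-311+G(d,p)//B3LYP-D3(BJ)/def2-SVP, in electronic energy in the gas phase, raises the barrier, counted from the reactant at its lowest located minimum, by 6.1 kcal/mol.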